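Which groups sit on or next to the reacting atoms in `[N-:9]=[N+:4]=[O:7].c1cncc([C:3]#[CH:8])c1>>c1cncc(-[c:3]2[n:9][n:4][o:7][cH:8]2)c1`? The step drawn here, read from left to right, is a 1,3-dipolar cycloaddition of nitrous oxide to an alkyne.

What does the alkyne carry at its two carbons? C3 bears a pyridine ring, attached through a ring carbon that stands one carbon away from the ring nitrogen. C8 is the terminal carbon of the alkyne and bears a single hydrogen. C8-C3 is drawn as a triple bond.

What does nitrous oxide bring to the alkyne? It is an unbranched chain of three atoms, with N4 at its centre and with N9 and O7 as its terminal atoms. N9 has a formal negative charge and N4 a formal positive charge. Neither N9 nor O7 bears a substituent.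

Which bonds form? Two bonds form: O7-C8 links the oxygen to the carbon that bears the hydrogen, and N9-C3 links the terminal nitrogen to the carbon that bears the pyridine ring.

What does the product contain? A five-membered ring closes, and its members are C3, N9, N4, O7 and C8. The product has no formal charge, and O7-N4, N4-N9 and C8-C3 are bonds of that ring.

Barriers are told in electronic energy, at B3LYP-D3(BJ)/def2-SVP; as its zero a barrier has the separated molecules; every structure stays as optimised in the gas phase; a solvent model changes the energy alone. For this step the calculation gives a barrier of 24.1 kcal/mol in the gas phase and of 25.3 kcal/mol in a conductor-like polarizable continuum model of toluene: a change of +1.2 kcal/mol. With 119 steps of this class counted, the shifts centre on a median of +1.0 kcal/mol, with eight of ten inside +0.8 kcal/mol to +1.3 kcal/mol; this step, itself counted, lies within that span. Turning to a further step of this class, the barrier in the conductor-like model of toluene is estimated as the one in the gas phase plus 1.0 kcal/mol; the margin that goes with the estimate is 0.3 kcal/mol (so far does the span reach from its median); no error of a continuum model is in that margin, only the spread of the shift. For the step at hand, 24.1 kcal/mol plus 1.0 kcal/mol gives 25.1 kcal/mol, while the conductor-like model of toluene gives 25.3 kcal/mol, so that 0.2 kcal/mol lies between the two, inside the margin; the barrier in the gas phase, left as it is, lies 1.2 kcal/mol from the value computed in the conductor-like model of toluene.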